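Let us draw what we have. On the left of the board stands the nitrile oxide `N#Cc1cccc([C:3]#[N+:9][O-:6])c1`, with a cyanophenyl ring on C3, N9 next to it and O6 at the end. Beside it we write the alkyne `FC(F)(F)[C:5]#[CH:7]`, which carries a trifluoromethyl group on C5 and a hydrogen on C7. In the second reaction the same nitrile oxide meets `CO[C:5]#[CH:7]`, and a methoxy group takes the place of the trifluoromethyl group on C5. The reaction as drawn is `N#Cc1cccc([C:3]#[N+:9][O-:6])c1.FC(F)(F)[C:5]#[CH:7]>>N#Cc1cccc(-[c:3]2[n:9][o:6][cH:7][c:5]2C(F)(F)F)c1`. C3-C5 forms, O6-C7 forms, and the ring closes. The group we change sits directly on C5, an atom of the new C3-C5 bond.

What should that change do? The forecaster reasoned that the cyanophenyl ring would leave the dipole electron-poor. It reasoned that a methoxy group would put the large lobe of the alkyne's filled orbital on C7, and that C3 to C5 would then be the mismatched pairing. The forecaster argued that a methoxy group beside the incoming aryl ring would add a further penalty. It reasoned that a trifluoromethyl group would concentrate the alkyne's empty orbital on C7, and that O6 reaching C7 would make this pairing the matched one. The forecaster concluded that the trifluoromethyl member should have the lower barrier, and it guessed a size for the gap.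

The setting, unless another is named: electronic energy, ωB97M-V/def2-TZVP//B3LYP-D3(BJ)/def2-SVP, the gas phase, with a barrier measured from the separated molecules. As for the order of the two barriers, the blind forecast that the trifluoromethyl member would have the lower barrier holds: the barrier in electronic energy above the separated molecules at ωB97M-V/def2-TZVP//B3LYP-D3(BJ)/def2-SVP in the gas phase for the trifluoromethyl member, 11.6 kcal/mol, is lower than that for the methoxy member, 15.1 kcal/mol. The barrier in electronic energy above the separated molecules at ωB97M-V/def2-TZVP//B3LYP-D3(BJ)/def2-SVP in the gas phase of the methoxy member lies 3.5 kcal/mol above that of the trifluoromethyl member. The blind forecast of 4.0 kcal/mol for the gap by which the trifluoromethyl member would lie below the other, both barriers taken in electronic energy above the separated molecules at ωB97M-V/def2-TZVP//B3LYP-D3(BJ)/def2-SVP in the gas phase, came out 0.5 kcal/mol too large, which counts as a hit.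

Now we look at the two transition states, and one convention comes with them: charges are IAO charges and bond orders are Wiberg bond orders in the IAO basis, at B3LYP-D3(BJ)/def2-SVP. The transition state is early in both members. The group we changed stands on C5. The bond to ask about next is C3-C5. C3-C5 at the transition state of the trifluoromethyl member, 2.31 Å, is longer than that bond at the transition state of the methoxy member, 2.25 Å. Then we go to the other end of the alkyne, where C7 carries its hydrogen and meets O6. O6-C7 at the transition state of the methoxy member, 2.33 Å, is longer than that bond at the transition state of the trifluoromethyl member, 2.20 Å. Taking the trifluoromethyl member on its own, at the transition state of the trifluoromethyl member, C3-C5 and O6-C7 are about equally far along.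

Now we put charges on the board, starting with the carbon that bears the group. The charge on C5 at the transition state of the methoxy member, 0.11 e, is more positive than that at the transition state of the trifluoromethyl member, -0.15 e. On the terminal carbon, the charge on C7 at the transition state of the methoxy member, -0.28 e, is more negative than that at the transition state of the trifluoromethyl member, -0.10 e. For the two atoms at the ends of the dipole, the two members are about the same in the charge on C3 and the charge on O6, all at the transition state.

Both reactions end in a new ring, `N#Cc1cccc(-c2nocc2C(F)(F)F)c1` on one board and `COc1conc1-c1cccc(C#N)c1` on the other. The reaction energy in electronic energy between the separate, relaxed molecules of the two sides at ωB97M-V/def2-TZVP//B3LYP-D3(BJ)/def2-SVP in the gas phase for the trifluoromethyl member, -89.5 kcal/mol, and that for the methoxy member, -89.3 kcal/mol, are about the same. We can also read the barriers on the level that made the geometries. The barrier in electronic energy above the separated molecules at B3LYP-D3(BJ)/def2-SVP in the gas phase for the methoxy member, 10.2 kcal/mol, is higher than that for the trifluoromethyl member, 7.1 kcal/mol.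

Which distance at the transition state goes with the barrier in this pair?

In this pair the lower barrier in electronic energy above the separated molecules at ωB97M-V/def2-TZVP//B3LYP-D3(BJ)/def2-SVP in the gas phase goes with the shorter O6-C7 distance at the transition state.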